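Take the step as drawn: `C/[N:8]=[CH:4]/C[C:7](=O)[NH2:9]>>C[N:8]1[C:7](=O)C[C@H:4]1[NH2:9]`. At a glance the forecaster pictured one event that would carry the amino group from C7 over to C4.

What can be read off the drawing? On the left, N8 carries a methyl group and is double-bonded to C4. A methylene links C4 to C7, the carbon of the primary amide, and N9 is the amide nitrogen. On the right, a four-membered ring holds N8, C7, the methylene carbon and C4, and N9 sits on C4 as an amino group. So N9-C4 and C7-N8 are new bonds, C7-N9 breaks, and C4-N8 drops to a single bond.

What would have to be paid for? The forecaster reasoned that the carbonyl strengthened C7-N9 and that this stabilisation would be lost as N9 departed. It reasoned that the double bond between C4 and N8 would have to be sacrificed. The forecaster argued that the four-membered ring would hold back the product's stabilisation until late. It assumed that no helper would be on hand to shuttle bonds. From all this the forecaster expected a barrier above those of ordinary ring closures.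

And what of the geometry at the top? The forecaster expected C7-N9 and N9-C4 to stretch to roughly the same partial-bond distance. It reasoned that N9-C4 would be slightly the longer of the two because C4 would be the less willing partner. The forecaster judged that bond making and bond breaking would be balanced and that the ring would be only partly formed. It concluded that the transition state would sit roughly midway between reactant and product.

Each of these claims needs a number, and a number needs a convention. Unless something else is named, an energy here is an electronic energy at M06-2X/def2-TZVP on geometries from B3LYP-D3(BJ)/def2-SVP in the gas phase, and a barrier is counted from the minimum at the reactant end of the path. The two ends of the path come first, and the calculation gives a reaction energy of 9.1 kcal/mol in electronic energy between the minima at the two ends of the path at M06-2X/def2-TZVP//B3LYP-D3(BJ)/def2-SVP in the gas phase. How high is the pass between them? Between them stands an 81.2 kcal/mol barrier in electronic energy above the minimum at the reactant end of the path at M06-2X/def2-TZVP//B3LYP-D3(BJ)/def2-SVP in the gas phase. The blind forecast of 58.0 kcal/mol for the barrier in electronic energy above the minimum at the reactant end of the path at M06-2X/def2-TZVP//B3LYP-D3(BJ)/def2-SVP in the gas phase lies 23.2 kcal/mol under the calculated value.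

Now the distances, taken one bond at a time. The amide bond starts from a C7-N9 distance of 1.35 Å at the reactant end of the path. At the saddle point the optimised structure has a C7-N9 distance of 1.74 Å at the transition state. The forecast of 1.95 Å for C7-N9 is 0.21 Å longer than the calculated value. The bond from N9 to C4 ends with an N9-C4 distance of 1.45 Å at the product end of the path. Its value at the saddle point is an N9-C4 distance of 1.60 Å at the transition state. The forecast of 2.05 Å for N9-C4 is 0.45 Å longer than the calculated value. The guess that N9-C4 would be slightly longer than C7-N9 at the transition state does not hold: it is the shorter of the two. What about the ring bond? The computed structure has a C7-N8 distance of 2.17 Å, and the ring closes at a C7-N8 distance of 1.37 Å at the product end of the path.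

Distances alone leave open how far each bond has come, so a second measure is needed. By bond order is meant the Wiberg bond order in the IAO basis, by charge the IAO charge, at B3LYP-D3(BJ)/def2-SVP. The computed saddle point has N9-C4 with a bond order of 0.77 at the transition state, C7-N8 with a bond order of 0.33 and C7-N9 with a bond order of 0.60. For the drawn double bond the figure is C4-N8 with a bond order of 1.19. What happens to the charge on the two nitrogens? The calculation assigns N8 with a charge of -0.26 e at the reactant end of the path and N8 with a charge of -0.48 e at the transition state. At the same two points the amide nitrogen has N9 with a charge of -0.49 e at the reactant end of the path and N9 with a charge of -0.40 e at the transition state.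

Where does each bond stand on its own scale? N9-C4 stands at 75% of its change in bond order. C7-N9 stands at 53% of its change in bond order. C7-N8 stands at 28% of its change in bond order. Along the path C7-N8 lags behind N9-C4. On average the three forming and breaking bonds stand at 52% of their change in bond order at the transition state. On the place of the saddle point along the path, the blind forecast that the transition state would be central holds: the transition state is central.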